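What is this four-membered ring made of, and what does it come apart into?

Look at what sits on the ring in the reaction as drawn: `CC(C)=[C:7]1[O:1][C:5](=O)[C@H:2]1C(=O)C(F)(F)F>>CC(C)=[C:7]=[O:1].O=C(C(F)(F)F)[CH:2]=[C:5]=O`. The step drawn here, read from left to right, is a [2+2] cycloreversion of a 4-alkylidene beta-lactone to two ketenes.

The ring of the reactant runs through C2, C7, O1 and C5, and each of these atoms carries something different. C7 bears no hydrogen; an exocyclic double bond joins it to a carbon that holds two methyl groups. O1 is the ring oxygen, bonded to C7 and to C5. C5 is the carbonyl carbon of the lactone, with its own doubly bonded oxygen outside the ring. C2 is bonded to both C5 and C7, and it carries one hydrogen and a trifluoroacetyl group, whose carbonyl carbon is attached directly to C2 and whose far end is the trifluoromethyl group. C2 is also the stereocentre of the molecule.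

Now the four ring bonds. C2-C7 and C5-O1, which share no atom, break. C2-C5 rises to a double bond, and O1-C7 rises to a double bond. One product is `CC(C)=[C:7]=[O:1]`, in which C7 bears its new double bond to O1 beside the old one to the carbon with the two methyl groups. The other is `O=[C:5]=[CH:2]C(=O)C(F)(F)F`, in which C5 bears its new double bond to C2 beside the old one to its oxygen, and C2, still with its hydrogen and trifluoroacetyl group, is a stereocentre no longer.

Electronic energies in the gas phase, barriers from the reactant at its lowest located minimum; both levels on geometries from B3LYP-D3(BJ)/def2-SVP.

The barrier of this step: 50.6 kcal/mol at B3LYP/def2-SVP; 50.6 kcal/mol at B3LYP-D3(BJ)/def2-SVP; the move, 0.0 kcal/mol. Eight of ten of the 42 steps of its class computed alike show a move between -1.9 kcal/mol and -1.0 kcal/mol, with a median of -1.3 kcal/mol: this step lies over the upper end of that span. Add the class's median to a barrier at B3LYP/def2-SVP: in eight of ten or more of these steps the sum lay within 0.6 kcal/mol of the barrier at B3LYP-D3(BJ)/def2-SVP; on a next step of the class allow for as much. For this step the sum is 49.3 kcal/mol and the barrier at B3LYP-D3(BJ)/def2-SVP 50.6 kcal/mol: 1.3 kcal/mol apart, outside the allowance; with nothing added the two barriers lie 0.0 kcal/mol apart; this step is itself among the 42 steps counted.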